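`CCC(=O)c1ccc([N:5]2[CH2:3][C:6]2(C#N)C#N)cc1`

Two cyano groups sit on C6, an aryl group sits on N5, and C3 is a plain methylene carbon with two hydrogens: `CCC(=O)c1ccc([N:5]2[CH2:3][C:6]2(C#N)C#N)cc1>>CCC(=O)c1ccc([N+:5](=[CH2:3])[C-:6](C#N)C#N)cc1`. The step drawn here, read from left to right, is a ring opening of an aziridine to an azomethine ylide.

The reactant holds one three-membered ring, made of one nitrogen and two carbons. N5, C3 and C6 are its atoms, and each of them is bonded to the other two. N5 has no hydrogen: its third bond goes to a carbon of a benzene ring. That benzene ring has two substituents, para to each other, with N5 on one carbon and a propanoyl group on the opposite carbon. The propanoyl group is a ketone: its carbonyl carbon stands directly on the benzene ring and carries an ethyl group on its other side. C6 has no hydrogen either: its four bonds go to N5, to C3 and to the carbons of the two cyano groups. The reactant as drawn carries no formal charges.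

C6-C3 breaks, and N5-C3 rises to a double bond. In the product the ring is gone: N5 bears a formal positive charge and has C3 as its doubly bonded methylene end, while C6 bears a formal negative charge, stays attached to N5 and keeps its two cyano groups. The benzene ring, the ketone and the ethyl group are drawn the same on both sides.

Geometries from B3LYP-D3(BJ)/def2-SVP; on them electronic energies in the gas phase, barriers from the reactant at its lowest located minimum. From B3LYP-D3(BJ)/def2-SVP to B3LYP-D3(BJ)/def2-TZVP this step's barrier goes from 24.7 kcal/mol to 25.2 kcal/mol: by +0.5 kcal/mol. Its class, 57 steps computed alike, has a median of +0.6 kcal/mol for that change, with eight of ten from 0.0 kcal/mol to +0.6 kcal/mol: this step lies inside that span. A next step of this class computed alike: its barrier at B3LYP-D3(BJ)/def2-SVP plus the class's median, give or take 0.6 kcal/mol, is what to expect at B3LYP-D3(BJ)/def2-TZVP: it held in eight of ten or more of these steps. This step's own sum, 25.3 kcal/mol, misses its barrier at B3LYP-D3(BJ)/def2-TZVP by 0.1 kcal/mol: within the allowance. On the same geometries the more reliable ωB97M-V/def2-TZVP gives this step a barrier of 32.8 kcal/mol.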